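Bonds to make and break, reading `[CH:2]#[CH:7].C1CO[BH:4]O1>>C1CO[B:4]([CH:2]=[CH2:7])O1` from left to right: C2-B4 and C7-H4 form, B4-H4 breaks. The step drawn here, read from left to right, is a hydroboration of an alkyne by a free monomeric borane, boron and hydrogen adding to one side over four centres. On the left stand two molecules. One is acetylene, nothing but two carbons, C2 and C7, joined by a triple bond, each with one hydrogen of its own. Neither carbon bears a substituent, and as drawn the two ends are alike: only the labels tell them apart. The other molecule is a five-membered ring of one boron, two oxygens and two methylene carbons. Its boron is B4, and H4 is the hydrogen on it. On the right stands one molecule, the ring with a vinyl group on boron. C2 is the vinyl carbon bound to B4, and it still has its original hydrogen. C7 is the methylene end, with the former H4 beside its original hydrogen. C2-C7 is drawn triple on the left and double on the right.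

The two reaction energies told here are taken between the separate, relaxed molecules of the two sides, as the product side's energy less the reactant side's; in this class two molecules become one; the geometries, the harmonic frequencies and the energies all come from one level, B3LYP-D3(BJ)/def2-SVP in the gas phase; 298.15 K, every species an ideal gas at 1 atm. For this step the calculation gives a reaction energy of -54.8 kcal/mol in electronic energy and of -42.4 kcal/mol in free energy: its correction is +12.4 kcal/mol. The entropy term alone comes to +8.9 kcal/mol: the product is one molecule where two moved and turned freely, and that motion is now vibration; zero-point energy and thermal enthalpy make up the other +3.5 kcal/mol of the correction. Leaving the class aside and counting all 22,021 computed steps in which two molecules become one, none larger than 28 non-hydrogen atoms, the median correction is +18.1 kcal/mol, four in five from +16.1 kcal/mol to +19.7 kcal/mol; for a step whose class is not counted, that gives: electronic reaction energy plus 18.1 kcal/mol, margin 2.0 kcal/mol. The margin is too narrow for some kinds of joining, though, whose correction is only about 15 kcal/mol. The 104 steps counted for this class have their median correction at +15.4 kcal/mol, and four in five of the corrections lie between +13.8 kcal/mol and +16.6 kcal/mol; the step told here stands under that range. For a further step of the class: add 15.4 kcal/mol to its electronic reaction energy to obtain the one in free energy; margin 1.6 kcal/mol, that range's farthest reach from its median; what the margin covers is the correction's spread, not the error of a reaction energy. On this step the coarser rule gives -36.7 kcal/mol against -42.4 kcal/mol computed: 5.7 kcal/mol apart, outside the coarser rule's margin of 2.0 kcal/mol. The class's rule yields -54.8 kcal/mol plus 15.4 kcal/mol, that is -39.4 kcal/mol, and leaves 3.0 kcal/mol to the computed -42.4 kcal/mol: outside the class's margin of 1.6 kcal/mol; the nearer estimate is the class's.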